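`Cl[C:7]#[N+:4][N-:3]c1ccccc1.C1COC([C:1]#[N:2])O1`

Look at what stays the same in both reactions. The partner is `N#CC1OCCO1` each time, with its cyano group, and the other molecule carries a phenyl group on N3 each time. Here is the chloro member as a whole reaction, and you can read the atoms off it: `Cl[C:7]#[N+:4][N-:3]c1ccccc1.C1COC([C:1]#[N:2])O1>>Cl[c:7]1[n:4][n:3](-c2ccccc2)[c:1](C2OCCO2)[n:2]1`. Two new bonds form, C7-N2 and N3-C1, and C7, N4, N3, C1 and N2 end up in one ring. The triple bonds C7-N4 and N2-C1 are both gone from the product as drawn.

What is different? One group, the one on C7: chlorine in `Cl[C:7]#[N+:4][N-:3]c1ccccc1`, hydrogen in `[CH:7]#[N+:4][N-:3]c1ccccc1`. C7 is one of the atoms that gains a new bond, and the change sits right on that reacting atom. You now have three questions. What does the change do to the barrier? What happens at the transition state, around C7 and around N3? Where does each step end?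

Take the barrier. Unless something else is named, barriers are counted from the separated molecules and given in electronic energy, in the gas phase, at ωB97M-V/def2-TZVP//B3LYP-D3(BJ)/def2-SVP. Going from one member to the other, from the hydrogen member to the chloro member the barrier in electronic energy above the separated molecules at ωB97M-V/def2-TZVP//B3LYP-D3(BJ)/def2-SVP in the gas phase goes down by 1.6 kcal/mol, from 6.2 kcal/mol to 4.6 kcal/mol.

Now open up each transition state. Charges are IAO charges and bond orders are Wiberg bond orders in the IAO basis, at B3LYP-D3(BJ)/def2-SVP. Start with the bond at the changed atom, C7-N2, and set it against N3-C1. How do the two stand in the chloro member? At the transition state of the chloro member, C7-N2 and N3-C1 are about equally far along. And in the hydrogen member? C7-N2 and N3-C1 are about equally far along at the transition state of the hydrogen member. Where on the path are you at this point? The transition state is early in both members. Put the two members side by side, and the two members are about the same in the mean share of their change in bond order that the two forming bonds have made, the charge on N2, the charge on C1 and the synchronicity, all at the transition state.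

What about the changed atom itself? Here the charge on C7 at the transition state of the hydrogen member, -0.06 e, is more negative than that at the transition state of the chloro member, 0.01 e. Then go to N3, the atom that bonds to C1. The hydrogen member has N3 with a charge of -0.22 e at the transition state of the hydrogen member, and the chloro member has N3 with a charge of -0.20 e at the transition state of the chloro member.

Where does each step end, once the ring is closed? The reaction energy in electronic energy between the separate, relaxed molecules of the two sides at ωB97M-V/def2-TZVP//B3LYP-D3(BJ)/def2-SVP in the gas phase for the chloro member, -91.9 kcal/mol, is lower than that for the hydrogen member, -86.1 kcal/mol. One more pair of barriers closes the case for you: the barrier in electronic energy above the separated molecules at B3LYP-D3(BJ)/def2-SVP in the gas phase for the hydrogen member, 2.4 kcal/mol, is higher than that for the chloro member, 0.4 kcal/mol.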